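I start with the drawing: `COC[C:4]#[N+:6][S-:7].[CH2:5]=[O:8]>>COC[C:4]1=[N:6][S:7][O:8][CH2:5]1`. A methoxymethyl group sits on C4. N6 stands between C4 and S7, with the formal positive charge on N6 and the formal negative charge on S7. C5 carries two hydrogens and is double-bonded to O8. I name the molecules now: partner A is `COC[C:4]#[N+:6][S-:7]`, which bears C4, N6 and S7, and partner B is `[CH2:5]=[O:8]`, which bears C5 and O8. As drawn, from left to right, this step is a 1,3-dipolar cycloaddition of a nitrile sulfide to a carbonyl group. This way round is one of two ways in which these two partners could add; calculation alone does not settle which way such partners take in an experiment.

Now the bonds. Two bonds form: C4-C5 and S7-O8. The product is a ring of five atoms. C5-O8 drops to a single bond. C4-N6 is drawn triple on the left and double on the right. That leaves me with open questions. How long are the new bonds at the transition state? How far has each come? Which partner gives electrons? How high is the climb, and where does the step end?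

I take the lengths. The optimised structure has 1.97 Å for C4-C5 and 2.52 Å for S7-O8 at the transition state. The finished ring has C4-C5 measuring 1.53 Å at the product end of the path, with S7-O8 measuring 1.73 Å.

Next, progress, and I fix my scale: the bond orders are of Wiberg's kind, in the IAO basis and the charges are IAO charges, at B3LYP-D3(BJ)/def2-SVP. The new bonds show a bond order of 0.44 for C4-C5 at the transition state and a bond order of 0.26 for S7-O8. On the old bonds I read a bond order of 2.05 for C4-N6 and a bond order of 1.58 for C5-O8. C4-C5 stands at 44% of its change in bond order, and S7-O8 stands at 30% of its change in bond order. The two forming bonds have made 37% of their change in bond order on average. Where between the two ends does this point lie? This is an early transition state. Is there an intermediate on the way? The path has a single stage.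

Now the direction of electron flow. I compare the two orbital pairings. The gap from the HOMO of partner A to the LUMO of partner B at B3LYP-D3(BJ)/def2-SVP, 4.7 eV, is smaller than the gap from the HOMO of partner B to the LUMO of partner A at B3LYP-D3(BJ)/def2-SVP, 6.6 eV. The charges settle the direction: partner A has given up 0.22 e of charge at the transition state, and partner B has taken up 0.22 e of charge at the transition state.

I move on to energies. The setting, unless another is named: free energy (low modes after Grimme, 1 M), ωB97X-D/def2-SVP//B3LYP-D3(BJ)/def2-SVP, the gas phase, with a barrier measured from the separated molecules. How high is the climb? The calculation gives a barrier of 24.7 kcal/mol above the separated molecules, in free energy (low modes after Grimme, 1 M) at ωB97X-D/def2-SVP//B3LYP-D3(BJ)/def2-SVP in the gas phase.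

What does it cost to bend each partner into shape, and what comes back when they meet? The 18.2 kcal/mol of electronic energy to distort partner A, the 8.1 kcal/mol of electronic energy to distort partner B and the electronic interaction energy of -16.7 kcal/mol between them add up to the barrier of 9.6 kcal/mol in electronic energy above the separated molecules at B3LYP-D3(BJ)/def2-SVP in the gas phase.

Where does the step end? The path closes with a reaction energy of -11.8 kcal/mol between the separate, relaxed molecules of the two sides, in free energy (low modes after Grimme, 1 M) at ωB97X-D/def2-SVP//B3LYP-D3(BJ)/def2-SVP in the gas phase.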